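`C/[N+:8]([CH2-:1])=[CH:4]/c1ccc([N+](=O)[O-])cc1.FC(F)(F)[C:9]#[CH:3]`

Two bonds have to be made, C4-C9 and C1-C3, in the reaction `C/[N+:8]([CH2-:1])=[CH:4]/c1ccc([N+](=O)[O-])cc1.FC(F)(F)[C:9]#[CH:3]>>C[N:8]1[CH2:1][CH:3]=[C:9](C(F)(F)F)[C@@H:4]1c1ccc([N+](=O)[O-])cc1`. The step drawn here, read from left to right, is a 1,3-dipolar cycloaddition of an azomethine ylide to an alkyne. The left side holds two separate molecules. One is the ylide, drawn with a positive formal charge on N8, a negative formal charge on the methylene carbon C1, and a double bond between N8 and C4. C4 carries one hydrogen atom and the para-nitrophenyl group. The other molecule is a terminal alkyne. Its carbon C3 bears a hydrogen atom, its carbon C9 bears the trifluoromethyl group, and C9-C3 is drawn as a triple bond. The right side holds one molecule, which contains a five-membered ring with one nitrogen atom. The new bond C4-C9 joins the aryl-bearing carbon of the ylide to the alkyne carbon that bears the trifluoromethyl group. The new bond C1-C3 joins the methylene end of the ylide to the alkyne carbon that bears hydrogen. In the product, C9-C3 is drawn as a double bond, and the bond between N8 and C4 is drawn as a single bond. Neither N8 nor C1 carries a formal charge on this side. No connection between two atoms is lost in the drawing. C4 is a stereocentre in the product, drawn with one defined configuration, and the trifluoromethyl group stands on the alkene carbon C9 beside it. In this class two molecules become one; for both reaction energies the reactant side's energy is taken off the product side's: a difference between the separate, relaxed molecules of the two sides; everything here is at B3LYP-D3(BJ)/def2-SVP in the gas phase, the geometries and harmonic frequencies too. In electronic energy the reaction energy is -86.4 kcal/mol, with zero-point energy -82.1 kcal/mol: this step's correction comes to +4.3 kcal/mol. Joining two molecules into one turns part of their free motion into vibrations; each vibration holds zero-point energy even at absolute zero, and the product side carries more of that energy. Across all classes, over 22,029 computed steps in which two molecules become one (none larger than 28 non-hydrogen atoms), the median of the corrections is +4.5 kcal/mol and four in five fall between +3.4 kcal/mol and +5.6 kcal/mol; where no class is known, add 4.5 kcal/mol to the electronic reaction energy and keep a margin of 1.1 kcal/mol. That margin comes from the classes counted, most of them cycloadditions, and holds less often outside them. Narrowed to this class (482 counted steps) the median correction is +4.8 kcal/mol and four in five fall between +4.2 kcal/mol and +5.8 kcal/mol; the step told here stands inside that range. For a further step of the class: add 4.8 kcal/mol to its electronic reaction energy to obtain the one with zero-point energy; margin 1.0 kcal/mol, as far as that range reaches from the median; both margins are on the correction between the two kinds of energy, neither on the level's own error. The coarser rule, worked on this step, gives -81.9 kcal/mol where the calculation has -82.1 kcal/mol: 0.2 kcal/mol apart, inside the coarser rule's margin of 1.1 kcal/mol. With the class's median instead, -86.4 kcal/mol plus 4.8 kcal/mol makes -81.6 kcal/mol, 0.5 kcal/mol away from the computed -82.1 kcal/mol, inside the class's margin of 1.0 kcal/mol; the nearer estimate is the coarser one.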